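Look at the board with me. `c1ccc([C:7]#[N+:3][S-:4])cc1.Brc1ccc([CH:5]=[CH2:6])cc1>>Brc1ccc([C@H:5]2[S:4][N:3]=[C:7](c3ccccc3)[CH2:6]2)cc1` Take the left-hand molecule: C7 carries a phenyl ring and is bonded to N3 by a triple bond, and N3, with its formal plus charge, is bonded to S4, which holds the formal minus charge. Now the alkene: C5 carries one hydrogen and a benzene ring with bromine at the para position, and C6 is the methylene end of the double bond, with two hydrogens on it. The bromine sits on its ring, away from the reacting atoms, and the phenyl ring on C7 comes through the drawing unchanged.

As drawn, from left to right, this step is a 1,3-dipolar cycloaddition of a nitrile sulfide to an alkene.

You can read the new bonds off the right-hand side: C7-C6 forms and S4-C5 forms. C6-C5 drops to a single bond, and C7-N3, drawn triple on the left, is drawn double on the right. Count the atoms of the new ring in the drawn product: sulfur, nitrogen and three carbons make a five-membered ring. In that ring, C6 stands between C7 and C5, and S4 is bonded to both N3 and C5. C5 now bears four different neighbours: S4, C6, the bromophenyl ring and a hydrogen.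

That much comes from the drawing alone. For the energies, one convention: what follows is electronic energy at B3LYP-D3(BJ)/def2-SVP in the gas phase, with each barrier counted from the complex of the two partners, wherever nothing else is named. For the bonds, bond orders are Wiberg bond orders in the IAO basis.

Now walk the path from the reactant end, and keep your eye on the pair C7 and C6 and the pair S4 and C5. Once 1% of the stretch of the path in which the bonds change lies behind, the electronic energy at B3LYP-D3(BJ)/def2-SVP in the gas phase has come to 10.9 kcal/mol above the complex of the two partners; C7-C6 measures 2.69 Å (bond order 0.05), S4-C5 measures 3.11 Å (0.05).

Where does the transition state lie? The transition state lies at 31% of the stretch of the path in which the bonds change. Go back to C7-C6 and S4-C5 at that place. Once 31% of the stretch of the path in which the bonds change lies behind, the electronic energy at B3LYP-D3(BJ)/def2-SVP in the gas phase has come to 15.3 kcal/mol above the complex of the two partners; C7-C6 measures 2.23 Å (bond order 0.29), S4-C5 measures 2.87 Å (0.20).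

At 31% of that stretch the path is not yet at its end: the energy there lies 45.2 kcal/mol above the minimum at the product end of the path. The calculation gives a reaction energy of -29.9 kcal/mol in electronic energy between the minima at the two ends of the path at B3LYP-D3(BJ)/def2-SVP in the gas phase.

How high is the barrier? The climb comes out as a barrier of 15.3 kcal/mol in electronic energy above the complex of the two partners at B3LYP-D3(BJ)/def2-SVP in the gas phase. Beside it stands a barrier of 18.3 kcal/mol in electronic energy above the complex of the two partners at ωB97M-V/def2-TZVP//B3LYP-D3(BJ)/def2-SVP in the gas phase.

How far have the bond changes come at the transition state? Judged by how far the bond changes have come at the transition state, 25% on average (under 40% early, over 60% late), the transition state is early; the per cent of the stretch says where it lies on the way, which is another measure. Along the path the bonds change in one stage. On the same geometries the more reliable ωB97M-V/def2-TZVP gives this step a reaction energy of -40.3 kcal/mol.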